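`c1ccc(C[C@@H:7]2[CH:4]=[N:9][CH2:3]2)cc1`

A benzyl group on C7 is the one substituent beyond hydrogen at the reacting atoms of `c1ccc(C[C@@H:7]2[CH:4]=[N:9][CH2:3]2)cc1>>c1ccc(C/[CH:7]=[CH:4]/[N:9]=[CH2:3])cc1`.

As drawn, from left to right, this step is a four-electron ring opening of a 1-azetine.

How is the ring of the reactant built? Four atoms close it: C7, C4, N9 and C3. C4 and N9 share the one double bond of this ring, so C4 is an imine carbon with a single hydrogen, and N9 carries neither hydrogen nor substituent. C3 is a methylene between N9 and C7. C7 is the saturated ring carbon, bonded to C4 and C3, and it bears a hydrogen and the benzyl group. With four different neighbours, C7 is a stereocentre as drawn.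

Where does the phenyl ring stand? The methylene of the benzyl group lies between C7 and the phenyl ring, so the phenyl ring is bonded to none of the four ring atoms. Its carbons keep their bonds on both sides of the arrow.

Which bond breaks? C7-C3 breaks, and this opens the ring. The atoms then form a chain in the order C3, N9, C4, C7. The drawing shows no bond forming between atoms that were apart.

Which bonds change their order? C7-C4 rises to a double bond. N9-C3 rises to a double bond. C4-N9 drops to a single bond.

What is new in the product? An open chain stands where the four-membered ring stood, with a terminal methylene at C3 and the benzyl group on an alkene carbon, C7, which is a stereocentre no more. The new C7-C4 double bond is drawn trans, with the benzyl group and N9 on opposite sides.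

Counted from the reactant at its lowest located minimum; in this class one molecule passes through the saddle point; all at B3LYP-D3(BJ)/def2-SVP, geometries and harmonic frequencies too, as an ideal gas at 298.15 K and 1 atm. The Gibbs free energy of activation is the electronic barrier plus the changes in zero-point energy and thermal enthalpy, plus the entropy term, which is minus the temperature times the change in entropy. This reaction's barrier: 33.3 kcal/mol in electronic energy, 31.0 kcal/mol in free energy; the correction is -2.3 kcal/mol. One molecule keeps its translation and nearly all its rotation: the entropy term alone comes to -0.5 kcal/mol. 329 reactions of the class are counted: their median correction is -1.6 kcal/mol, and four of five run from -2.4 kcal/mol to -1.1 kcal/mol; here it lies inside that range. What to try on a further reaction of the class: take off 1.6 kcal/mol, allow a margin of 0.8 kcal/mol; at least four cases in five stayed inside that. 33.3 kcal/mol less 1.6 kcal/mol leaves 31.7 kcal/mol; computed: 31.0 kcal/mol; the gap, 0.7 kcal/mol, lies inside the margin.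

How often such an estimate holds was counted on some computed cases of the class; for further cases it may hold less often.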